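Look at what hangs on the reacting atoms in `N#CC[C:8](=[CH2:5])[N-:7][N+:2]#[C:9]c1ccccc1>>N#CC[C:8]1=[N:7][N:2]=[C:9](c2ccccc2)[CH2:5]1`: C9 carries a phenyl group, C8 carries a cyanomethyl arm, and C5 is a bare methylene end with two hydrogens. The step drawn here, read from left to right, is a 1,5-electrocyclisation of an N-vinyl nitrile imine. The left-hand molecule has no ring beyond the phenyl group and bears two formal charges. N2 has the plus charge and stands in a triple bond to C9, while N7 has the minus charge and two lone pairs. C8 and C5 share a carbon-carbon double bond. The right-hand molecule has a five-membered ring of three carbons and two adjacent nitrogens, and it bears no formal charge. One new bond appears on that side: C9-C5 forms, and this is what closes the ring. As drawn, no bond breaks outright. C8-C5 drops to a single bond. N7-C8 rises to a double bond. C9-N2, a triple bond on the left, is drawn as a double bond on the right. N2 has no lone pair on the left and one on the right, and N7 has one lone pair on the right. Each reaction energy is the difference between the reactant and the product, each at its lowest located minimum: what the product side has, less what the reactant side has; throughout this class one molecule becomes another; energies, geometries and harmonic frequencies alike come from B3LYP-D3(BJ)/def2-SVP, gas phase; each species counts as an ideal gas at 1 atm, 298.15 K. This step's reaction energy: -37.7 kcal/mol in electronic energy, -34.2 kcal/mol in free energy; the correction is +3.5 kcal/mol. Of this correction +0.7 kcal/mol is zero-point energy and thermal enthalpy and +2.8 kcal/mol the entropy term. Across all classes, over 14,077 computed steps in which one molecule becomes another (none larger than 26 non-hydrogen atoms), the correction has a median of 0.0 kcal/mol, and four in five lie between -1.7 kcal/mol and +2.8 kcal/mol; where no class is known, nothing is added to the electronic reaction energy; keep a margin of 2.8 kcal/mol. For the 133 steps counted in this class alone the correction has a median of +3.5 kcal/mol and spans +2.4 kcal/mol to +4.0 kcal/mol in four cases of five; this step lies inside that range. With the class known, add 3.5 kcal/mol to a further step's electronic reaction energy to get the one in free energy, with a margin of 1.1 kcal/mol, that range's farthest reach from its median; neither margin says how accurate a reaction energy is at this level: each measures the spread of the correction. Worked on this step, the rule by the count of molecules keeps -37.7 kcal/mol; computed: -34.2 kcal/mol; 3.5 kcal/mol apart, outside the count's margin of 2.8 kcal/mol. The class's rule on this step: -37.7 kcal/mol plus 3.5 kcal/mol gives -34.2 kcal/mol, which is the computed value to the tenth; here the class's rule comes nearer. On the same geometries the more reliable ωB97M-V/def2-TZVP gives this step an electronic reaction energy of -48.6 kcal/mol.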